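Let us put the step on the board and read it as drawn: `COC(OC)[C-:5]([C:9](C)=[CH2:7])[N+:1](C)=[CH2:2]>>COC(OC)[C:5]1=[C:9](C)[CH2:7][CH2:2][N:1]1C`. The chain runs from the methylene end C2 through N1, C5 and C9 to the methylene end C7. C7 is joined to C2 in the product, so a ring closes, and it holds N1, C2, C7, C9 and C5. N1 carries a methyl group and C9 carries a methyl group. Neither of those is what we change today. C5 carries the dimethoxymethyl group in this member. Now we write the second reactant beside it, `C=C(C)[C-](c1ccccc1Cl)[N+](=C)C`, where the same carbon carries a 2-chlorophenyl group and nothing else is different.

Where does that group sit relative to the reacting atoms? C2-C7 is the bond that forms. C5-C9 rises to a double bond, N1-C2 drops to a single bond, and C9-C7 drops to a single bond. C5 keeps its three neighbours: the varied group, N1 and C9. We therefore have a group on an atom that gains no new neighbour, two bonds away from each end of the new bond C2-C7.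

That leaves us three things to ask. How high is the barrier in each member? What do the two carbons that meet look like at the transition state? Where does each step end?

We start with the energies. The setting, unless another is named: electronic energy, ωB97M-V/def2-TZVP//B3LYP-D3(BJ)/def2-SVP, the gas phase, with a barrier measured from the reactant at its lowest located minimum. For the change of group, going from the dimethoxymethyl member to the 2-chlorophenyl member raises the barrier in electronic energy above the reactant at its lowest located minimum at ωB97M-V/def2-TZVP//B3LYP-D3(BJ)/def2-SVP in the gas phase by 2.8 kcal/mol, from 7.1 kcal/mol to 9.9 kcal/mol.

Next we turn to the saddle point itself. The bond orders are of Wiberg's kind, in the IAO basis and the charges are IAO charges, at B3LYP-D3(BJ)/def2-SVP. How far along the path does each member stand there? In the calculation, the transition state is early in both members. The new bond joins C2 and C7. What charge sits on each of these two carbons in the one member and in the other? The two members are about the same in the charge on C2 and the charge on C7, all at the transition state.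

Then we draw the ends of the two paths, `COC(OC)[C:5]1=[C:9](C)[CH2:7][CH2:2][N:1]1C` and `C[C:9]1=[C:5](c2ccccc2Cl)[N:1](C)[CH2:2][CH2:7]1`, each with its double bond between C5 and C9. For the step from reactant to product, the reaction energy in electronic energy between the reactant and the product, each at its lowest located minimum at ωB97M-V/def2-TZVP//B3LYP-D3(BJ)/def2-SVP in the gas phase for the dimethoxymethyl member, -49.6 kcal/mol, and that for the 2-chlorophenyl member, -49.1 kcal/mol, are about the same.

A second pair of barriers goes on the board: the barrier in electronic energy above the reactant at its lowest located minimum at B3LYP-D3(BJ)/def2-SVP in the gas phase for the 2-chlorophenyl member, 10.9 kcal/mol, is higher than that for the dimethoxymethyl member, 7.5 kcal/mol.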